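`[CH2:1]=[CH:5][CH:9]=[CH2:4].C[C:2](C=O)=[CH2:7]`

What can be read off the drawings before anything is calculated? Both members start from the diene `[CH2:1]=[CH:5][CH:9]=[CH2:4]`, whose end carbons are C1 and C4. Its partner is an alkene with a bare methylene end, C7, and a substituted carbon, C2. On C2 stand a methyl group and the group that is changed: formyl in `[CH2:7]=[C:2](C)C=O`, nitro in `[CH2:7]=[C:2](C)[N+](=O)[O-]`. The changed group therefore sits directly on an atom that gains a bond. C1-C7 and C4-C2 form, and a ring of six carbons closes, as in `C[C@@:2]1(C=O)[CH2:4][CH:9]=[CH:5][CH2:1][CH2:7]1`. In the same step, C7-C2, C1-C5 and C4-C9 drop to single bonds and C5-C9 rises to a double bond.

What should this one change do to the barrier? The forecaster reasoned that the barrier would depend on how strongly the group on C2 pulled electron density out of the C2-C7 double bond. The forecaster judged the nitro group to be the stronger acceptor. The forecaster thought that the methyl on C2 might twist the nitro group and cost it some conjugation. The forecaster concluded that the stronger pull would outweigh that cost and that the nitro member would have the lower barrier, and it guessed a size for the gap as well.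

What follows is electronic energy at ωB97M-V/def2-TZVP on geometries from B3LYP-D3(BJ)/def2-SVP in the gas phase wherever nothing else is named, with each barrier counted from the separated molecules. The blind forecast that the nitro member would have the lower barrier holds: the barrier in electronic energy above the separated molecules at ωB97M-V/def2-TZVP//B3LYP-D3(BJ)/def2-SVP in the gas phase for the nitro member, 17.8 kcal/mol, is lower than that for the formyl member, 20.2 kcal/mol. Concerning the size of the gap, the blind forecast of 2.5 kcal/mol for the gap by which the nitro member would lie below the other, both barriers taken in electronic energy above the separated molecules at ωB97M-V/def2-TZVP//B3LYP-D3(BJ)/def2-SVP in the gas phase, came out 0.1 kcal/mol too large, which counts as a hit. Taken from one member to the other, the barrier in electronic energy above the separated molecules at ωB97M-V/def2-TZVP//B3LYP-D3(BJ)/def2-SVP in the gas phase of the nitro member lies 2.4 kcal/mol below that of the formyl member.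

A barrier height leaves open what the bonds are doing at the top, and the terms for that must be fixed: by bond order is meant the Wiberg bond order in the IAO basis, by charge the IAO charge, at B3LYP-D3(BJ)/def2-SVP. The group stands on C2. The bonds to ask about are C4-C2, at that atom, and C1-C7, at the methylene end. How do these two stand against each other? C1-C7 is further along than C4-C2 at the transition state of the formyl member, and at the transition state of the nitro member, C1-C7 is further along than C4-C2. How evenly do they change? The synchronicity at the transition state of the nitro member, 0.72, is larger than that at the transition state of the formyl member, 0.64. Where on the path does the top lie? The transition state is early in both members.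

What of the other reacting atoms? The two members are about the same in the mean share of their change in bond order that the two forming bonds have made, the charge on C1, the charge on C4 and the charge on C7, all at the transition state. The carbon that carries the group still has to be checked: the charge on C2 at the transition state of the nitro member, 0.04 e, is more positive than that at the transition state of the formyl member, -0.03 e.

Where does the step end? The reaction energy in electronic energy between the separate, relaxed molecules of the two sides at ωB97M-V/def2-TZVP//B3LYP-D3(BJ)/def2-SVP in the gas phase for the formyl member, -43.1 kcal/mol, is higher than that for the nitro member, -49.7 kcal/mol.

A sceptic will also ask how far the barriers hang on the method of calculation. For that question, the barrier in electronic energy above the separated molecules at B3LYP-D3(BJ)/def2-SVP in the gas phase for the nitro member, 10.6 kcal/mol, is lower than that for the formyl member, 13.0 kcal/mol.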